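I start with what is drawn. The first partner is `COC(=O)[N-:9][N+:4](C)=[CH2:3]`. C3 is a terminal methylene carbon, doubly bonded to N4. N4 carries a methyl group and the positive formal charge. N9 sits next to N4, carries the negative formal charge, and is bonded to the carbonyl carbon of a methyl ester type group. The second partner is `Br[C:2]#[CH:5]`. C2 bears the bromine. C5 bears a hydrogen. A triple bond joins them.

Now the product, `COC(=O)[N:9]1[N:4](C)[CH2:3][CH:5]=[C:2]1Br`. It is a ring of five atoms, and I read them off in turn: N9, N4, C3, C5, C2. Two bonds must be new. C3-C5 forms. N9-C2 forms. The methylene end goes to the alkyne carbon with the hydrogen, and the charged nitrogen goes to the carbon with the bromine. Inside the partners, C3-N4 drops to a single bond. C5-C2 drops to a double bond. The formal charges on N4 and N9 are gone in the product as drawn.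

That leaves my questions. Where on the path does the transition state lie? How high is it? Do the two new bonds change side by side, or one after the other?

I need conventions before any number. On the bonds, bond orders are Wiberg bond orders in the IAO basis and charges are IAO charges. On the energies, what follows is electronic energy at B3LYP-D3(BJ)/def2-SVP in the gas phase wherever nothing else is named, with each barrier counted from the complex of the two partners.

I walk from the reactant end. What I want to see near the start of the stretch is how the two pairs of atoms stand apart and what the energy is there. The calculation finds that at 3% of the stretch of the path in which the bonds change the electronic energy at B3LYP-D3(BJ)/def2-SVP in the gas phase is 6.1 kcal/mol above the complex of the two partners, with C3-C5 at 2.61 Å (bond order 0.08), N9-C2 at 2.75 Å (0.05).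

Next, the top. As for its place, the transition state comes at 28% of the stretch of the path in which the bonds change. Judged by how far the bond changes have come, the transition state is early. The saddle point stands for a 10.9 kcal/mol barrier in electronic energy above the complex of the two partners at B3LYP-D3(BJ)/def2-SVP in the gas phase. A single-point energy on the same geometry gives a 13.8 kcal/mol barrier in electronic energy above the complex of the two partners at ωB97M-V/def2-TZVP//B3LYP-D3(BJ)/def2-SVP in the gas phase.

I go on past the top. Now I look at the same two contacts again, lengths and bond orders, and at the energy. In the computed path, at 52% of the stretch of the path in which the bonds change the electronic energy at B3LYP-D3(BJ)/def2-SVP in the gas phase is 0.2 kcal/mol below the complex of the two partners, with C3-C5 at 1.85 Å (bond order 0.72), N9-C2 at 2.21 Å (0.43).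

Is there a pause somewhere along the way? Along the path the bonds change in one stage.

One question remains, the sequence of the two new bonds. I take each bond by the place where its own change is at the midpoint. For the carbon-carbon contact, C3-C5 reaches half of its change at 39% of the stretch of the path in which the bonds change. For the nitrogen-carbon contact, N9-C2 reaches half of its change at 60% of that stretch. On the sequence itself, along the path N9-C2 lags behind C3-C5.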